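`o1[cH:5][cH:1][cH:7][cH:2]1.C[C:4]([N+](=O)[O-])=[CH2:6]`

Six atoms make up the ring in which everything happens: C5, C1, C7 and C2 of the furan `[cH:7]1[cH:1][cH:5]o[cH:2]1`, and C4 and C6 of the nitroalkene `[CH2:6]=[C:4](C)[N+](=O)[O-]`. C5-C6 forms and C2-C4 forms. C5-C1 and C7-C2 each drop to a single bond, as does C6-C4, while C1-C7 rises to a double bond. C4 carries both the methyl and the nitro group, and C6 is a plain methylene end. The product is the oxygen-bridged bicycle `C[C@@]1([N+](=O)[O-])C[C@H]2C=C[C@@H]1O2`, and the saddle point located is the exo one.

How high is the barrier for this step? And which number is meant when somebody quotes it? One convention is needed before any value: energies are given in electronic energy at ωB97M-V/def2-TZVP//B3LYP-D3(BJ)/def2-SVP in the gas phase, unless something else is named, and a barrier is counted from the separated molecules.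

On that footing the calculation finds a 19.4 kcal/mol barrier in electronic energy above the separated molecules at ωB97M-V/def2-TZVP//B3LYP-D3(BJ)/def2-SVP in the gas phase. That is the bare climb of the electrons and nuclei at rest.

What do the vibrations add? Next in line comes a 20.9 kcal/mol barrier in electronic energy with zero-point energy above the separated molecules at ωB97M-V/def2-TZVP//B3LYP-D3(BJ)/def2-SVP in the gas phase. With the thermal terms the same saddle point has a 20.1 kcal/mol barrier in enthalpy above the separated molecules at ωB97M-V/def2-TZVP//B3LYP-D3(BJ)/def2-SVP in the gas phase. The step to free energy is the one to watch, and here going from electronic energy to free energy (harmonic, 1 atm) at B3LYP-D3(BJ)/def2-SVP in the gas phase raises the barrier, counted from the separated molecules, by 14.5 kcal/mol. The computed result is a 33.9 kcal/mol barrier in free energy (harmonic, 1 atm) above the separated molecules at ωB97M-V/def2-TZVP//B3LYP-D3(BJ)/def2-SVP in the gas phase.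

What about the standard state? Quoted the other way, the step has a 32.0 kcal/mol barrier in free energy (harmonic, 1 M) above the separated molecules at ωB97M-V/def2-TZVP//B3LYP-D3(BJ)/def2-SVP in the gas phase.

Then the choice of method, with the geometries left untouched. Side by side, the barrier in electronic energy above the separated molecules in the gas phase, always with the saddle point and the minima on both sides as optimised at B3LYP-D3(BJ)/def2-SVP, comes to 15.2 kcal/mol at B3LYP-D3(BJ)/def2-SVP, 13.8 kcal/mol at B3LYP-D3(BJ)/6-31G(d), 14.7 kcal/mol at M06-2X/6-31G(d) and 19.4 kcal/mol at ωB97M-V/def2-TZVP. Taking the geometry's own method as the reference, set against B3LYP-D3(BJ)/def2-SVP, B3LYP-D3(BJ)/6-31G(d)//B3LYP-D3(BJ)/def2-SVP lowers the barrier, counted from the separated molecules, by 1.3 kcal/mol, both in electronic energy in the gas phase. For the other functional, set against B3LYP-D3(BJ)/def2-SVP, M06-2X/6-31G(d)//B3LYP-D3(BJ)/def2-SVP moves the barrier, counted from the separated molecules, by 0.5 kcal/mol, which counts as about the same, both in electronic energy in the gas phase.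

One refinement remains, which concerns the softest vibrations. In Grimme's treatment the entropy of each vibration lies between that of a harmonic oscillator and that of a free rotor, closer to the rotor the softer the vibration is, while zero-point energy and enthalpy stay harmonic. Handled in this way, the saddle point shows a 33.9 kcal/mol barrier in free energy (low modes after Grimme, 1 atm) above the separated molecules at ωB97M-V/def2-TZVP//B3LYP-D3(BJ)/def2-SVP in the gas phase.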